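Student: My notes quote several barriers for one and the same saddle point, so which of them is the barrier?

Tutor: Start with the step as drawn: `COc1ccc(/[CH:6]=[CH:1]/[CH2:2][B:4](F)F)cc1>>COc1ccc([C@H:6]([CH:1]=[CH2:2])[B:4](F)F)cc1`. On the left, B4 carries two fluorine atoms and sits on the methylene carbon C2. C2 is bonded to C1, C1 is double-bonded to C6, and C6 carries a ring with a methoxy group opposite the point of attachment. On the right, C6 carries B4, the ring and C1, and C2 is a methylene end. So B4-C6 forms, B4-C2 breaks, C2-C1 rises to a double bond, and C1-C6 drops to a single bond.

As drawn, from left to right, this step is a 1,3-borotropic shift of an allylboron compound.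

All your numbers can be correct at once, for a barrier is one saddle point quoted in a chosen kind of energy, from a chosen zero, at a chosen level, in a chosen medium. So let us ask in turn. How high is the saddle point? What happens to that number when the kind of energy is swapped? What happens when the method is swapped on fixed geometries? And what happens when a solvent is put around the molecule?

Barriers are counted from the minimum at the reactant end of the path; unless something else is named they are given in electronic energy, in the gas phase, at ωB97M-V/def2-TZVP//B3LYP-D3(BJ)/def2-SVP. On that footing, this step has a 31.6 kcal/mol barrier in electronic energy above the minimum at the reactant end of the path at ωB97M-V/def2-TZVP//B3LYP-D3(BJ)/def2-SVP in the gas phase.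

Now walk through the kinds of energy. Next on the ladder comes a 30.8 kcal/mol barrier in electronic energy with zero-point energy above the minimum at the reactant end of the path at ωB97M-V/def2-TZVP//B3LYP-D3(BJ)/def2-SVP in the gas phase. The enthalpy of activation is the difference in enthalpy between the transition state and the reactant, with zero-point and thermal energy included. This step has a 30.2 kcal/mol barrier in enthalpy above the minimum at the reactant end of the path at ωB97M-V/def2-TZVP//B3LYP-D3(BJ)/def2-SVP in the gas phase. Free energy comes next, with a 33.2 kcal/mol barrier in free energy (harmonic, 1 atm) above the minimum at the reactant end of the path at ωB97M-V/def2-TZVP//B3LYP-D3(BJ)/def2-SVP in the gas phase. The other standard state comes with a 33.2 kcal/mol barrier in free energy (harmonic, 1 M) above the minimum at the reactant end of the path at ωB97M-V/def2-TZVP//B3LYP-D3(BJ)/def2-SVP in the gas phase. The low modes, treated separately, give a 32.0 kcal/mol barrier in free energy (low modes after Grimme, 1 atm) above the minimum at the reactant end of the path at ωB97M-V/def2-TZVP//B3LYP-D3(BJ)/def2-SVP in the gas phase. That treatment on the other standard state gives a 32.0 kcal/mol barrier in free energy (low modes after Grimme, 1 M) above the minimum at the reactant end of the path at ωB97M-V/def2-TZVP//B3LYP-D3(BJ)/def2-SVP in the gas phase.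

Now hold the geometries fixed and swap the method. With the saddle point and the minima on both sides kept as optimised at B3LYP-D3(BJ)/def2-SVP, the barrier in electronic energy above the minimum at the reactant end of the path in the gas phase comes to 33.0 kcal/mol at B3LYP-D3(BJ)/def2-SVP, 35.8 kcal/mol at B3LYP-D3(BJ)/def2-TZVP, 28.0 kcal/mol at PBE0-D3(BJ)/def2-SVP and 31.6 kcal/mol at ωB97M-V/def2-TZVP. Take the basis set: going from B3LYP-D3(BJ)/def2-SVP to B3LYP-D3(BJ)/def2-TZVP//B3LYP-D3(BJ)/def2-SVP, in electronic energy in the gas phase, raises the barrier, counted from the minimum at the reactant end of the path, by 2.8 kcal/mol. Then take the functional: going from B3LYP-D3(BJ)/def2-SVP to PBE0-D3(BJ)/def2-SVP//B3LYP-D3(BJ)/def2-SVP, in electronic energy in the gas phase, lowers the barrier, counted from the minimum at the reactant end of the path, by 5.0 kcal/mol.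

Solvent enters last, through continuum models. Going from the gas phase to a conductor-like polarizable continuum model of acetonitrile at B3LYP-D3(BJ)/def2-SVP, in electronic energy, lowers the barrier, counted from the minimum at the reactant end of the path, by 1.9 kcal/mol, while going from the gas phase to the SMD (solvation model based on density) continuum model of acetonitrile at B3LYP-D3(BJ)/def2-SVP, in electronic energy, lowers the barrier, counted from the minimum at the reactant end of the path, by 1.8 kcal/mol. The second solvent gets both kinds of model as well. Going from the gas phase to a conductor-like polarizable continuum model of toluene at B3LYP-D3(BJ)/def2-SVP, in electronic energy, lowers the barrier, counted from the minimum at the reactant end of the path, by 1.1 kcal/mol, while going from the gas phase to the SMD (solvation model based on density) continuum model of toluene at B3LYP-D3(BJ)/def2-SVP, in electronic energy, moves the barrier, counted from the minimum at the reactant end of the path, by 0.7 kcal/mol, which counts as about the same.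

Where does the step lead? The step has a 4.9 kcal/mol reaction energy in electronic energy between the minima at the two ends of the path at ωB97M-V/def2-TZVP//B3LYP-D3(BJ)/def2-SVP in the gas phase. The calculation also finds a 6.6 kcal/mol reaction energy in electronic energy between the minima at the two ends of the path at B3LYP-D3(BJ)/def2-SVP in the gas phase.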